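`C=CC[N+:4](=[CH2:7])[O-:6].CO[C:3]#[CH:2]>>C=CC[N:4]1[CH2:7][C:3](OC)=[CH:2][O:6]1`

`C=CC[N+:4](=[CH2:7])[O-:6].C[C:3]#[CH:2]>>C=CC[N:4]1[CH2:7][C:3](C)=[CH:2][O:6]1`

Read from left to right, both reactions drawn here are of one class: each is a 1,3-dipolar cycloaddition of a nitrone to an alkyne.

The single change between the two structures sits on the alkyne: in the methoxy member C3 carries a methoxy group, joined through its oxygen, and in the methyl member C3 carries a methyl group. The alkyne is methoxyacetylene in the methoxy member and propyne in the methyl member; in each, C2 is the terminal carbon and bears a hydrogen. The nitrone is one and the same molecule in both members. Its nitrogen N4 holds a formal positive charge and carries an allyl group, its oxygen O6 holds a formal negative charge, and C7 is a methylene carbon double-bonded to N4. In both reactions two bonds form: C7-C3 and O6-C2. As drawn, no bond breaks outright. C7-N4 drops to a single bond, and the triple bond C3-C2 becomes a double bond. The changed group stands directly on a reacting atom: C3 is the carbon that takes the new bond to C7. Each product is a ring of five atoms, running N4, C7, C3, C2, O6, with no formal charges left. The allyl group stays on N4 outside the ring, its carbon-carbon double bond as drawn.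

Both kinds of energy rest on the geometries computed at B3LYP-D3(BJ)/def2-SVP, and the harmonic frequencies are computed there too; the zero of both barriers is the separated molecules; gaps of 1.0 kcal/mol or less are left uncalled; the level B3LYP-D3(BJ)/def2-SVP and the gas phase apply to every barrier here; the free energies are for 298.15 K, each molecule taken as an ideal gas at 1 atm; at the saddle point the two molecules move as one: of two molecules' translation and rotation only one molecule's is left, and the free energy counts that loss where the electronic energy does not.

The barriers in electronic energy are 8.6 kcal/mol for the methoxy member and 10.3 kcal/mol for the methyl member, a gap of 1.7 kcal/mol with the methoxy member as the lower.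

The methoxy member's barrier stands at 21.7 kcal/mol and the methyl member's at 22.9 kcal/mol in free energy; the gap is 1.2 kcal/mol, and the lower barrier is the methoxy member's.

With the change of the kind of energy the methoxy member's barrier moves by +13.1 kcal/mol and the methyl member's by +12.6 kcal/mol: the gap (the methyl member's barrier less the methoxy member's) goes from +1.7 kcal/mol to +1.2 kcal/mol and so moves by 0.5 kcal/mol.

Among 332 counted pairs that 337 reactions of the class form, the same change of the kind of energy moves a barrier by 13.5 kcal/mol in the median and a pair's gap by 0.4 kcal/mol, sizes without sign; eight of ten gaps move by 0.9 kcal/mol or less; of the 222 pairs whose gap is called in electronic energy, the order in free energy is the same in 196, the reverse in none and too close to call in 26; this pair is among those counted.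

If a further pair of this class is in question, the gap in electronic energy stands for the gap in free energy, give or take 0.9 kcal/mol in eight cases of ten; a single barrier is another matter: its median move, 13.5 kcal/mol, is at least twice the gap's, 0.4 kcal/mol; these numbers are on the change of the kind of energy alone, not on how true the harmonic treatment is.

Here the gap moves by 0.5 kcal/mol, which is within the allowance of 0.9 kcal/mol; the methoxy member has the lower barrier in electronic energy and in free energy alike: the order holds.

How often such an estimate holds was counted on some computed cases of the class; for further cases it may hold less often.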